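On seeing the structures, the forecaster thought first of the ketone group as the key activating feature. The step as drawn is `CCC(=O)/[CH:9]=[CH:1]/COC/[CH:6]=[CH:7]/[CH:2]=[CH2:4]>>CCC(=O)[C@@H:9]1[CH2:4][CH:2]=[CH:7][C@H:6]2COC[C@H:1]21`. As drawn, from left to right, this step is an intramolecular Diels-Alder reaction. In the reactant, four carbons in a row, C6, C7, C2 and C4, carry the double bonds C6-C7 and C2-C4. A third double bond, C9-C1, bears the ketone group on C9. Three atoms, carbon, oxygen and carbon, link C1 to C6. The bonds C4-C9 and C6-C1 form in the same step. C2-C7 rises to a double bond, while C4-C2, C7-C6 and C9-C1 each drop to a single bond. The product has a six-membered carbon ring fused to a five-membered ring that contains the oxygen.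

The forecaster reasoned that the ketone group would polarize the C9-C1 double bond and make C1 the electron-poor end. It expected C6-C1 to be the tighter forming bond at the transition state, since the short tether should already keep C1 and C6 close. The forecaster thought C4-C9 should stay longer because C9 would carry developing negative character. It also expected the ring-forming geometry to be looser at the untethered end. For the barrier, the forecaster argued that the ketone group should lower it compared with an unactivated alkene. It reasoned that the tether would remove much of the entropic and orientational cost, and that dispersion would favour the compact arrangement. The plain diene was expected to give no extra electronic help. The forecaster judged from the two forming bonds that the transition state would be central, neither early nor late.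

How long are the two new bonds at the saddle point, how far has the path come there, and how high is the climb? The calculation locates a saddle point with a single imaginary frequency of 436i cm-1, and along the path the bonds change in one stage. Its optimised structure has a C6-C1 distance of 2.15 Å at the transition state. The forecast of 2.15 Å for C6-C1 is exactly the calculated value and counts as a hit. The second new bond appears with a C4-C9 distance of 2.33 Å. The forecast of 2.45 Å for C4-C9 is 0.12 Å longer than the calculated value and counts as a hit. Both bonds end the path as a C4-C9 distance of 1.54 Å at the product end of the path and a C6-C1 distance of 1.54 Å. The motion across the saddle point involves both of them: of the stretching of the two forming bonds in the imaginary mode, C4-C9 makes up 51%.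

The next question is how far the bonds have changed at that point. By bond order is meant the Wiberg bond order in the IAO basis, by charge the IAO charge, at B3LYP-D3(BJ)/def2-SVP. The saddle-point structure has a C6-C1 bond order of 0.39 at the transition state and a C4-C9 bond order of 0.32. The three bonds drawn double in the reactant show a C4-C2 bond order of 1.52, a C7-C6 bond order of 1.45 and a C9-C1 bond order of 1.43. The bond between C7 and C2, drawn single in the reactant, shows a C2-C7 bond order of 1.39. On the scale of the whole change, C6-C1 stands at 39% of its change in bond order, and C4-C9 stands at 32% of its change in bond order. On average the two forming bonds stand at 35% of their change in bond order. The same structure has a synchronicity of 0.91 at the transition state. The blind forecast that the transition state would be central does not hold: the saddle point is early.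

Energies come next. What follows is electronic energy at B3LYP-D3(BJ)/def2-TZVP on geometries from B3LYP-D3(BJ)/def2-SVP in the gas phase, with each barrier counted from the minimum at the reactant end of the path, wherever nothing else is named. For the step as a whole, the calculation has a reaction energy of -30.7 kcal/mol at B3LYP-D3(BJ)/def2-TZVP//B3LYP-D3(BJ)/def2-SVP in the gas phase, in electronic energy, between the minima at the two ends of the path. The surrounding medium is the first thing to ask about for the barrier. At B3LYP-D3(BJ)/def2-SVP, in electronic energy, the SMD (solvation model based on density) continuum model of toluene in place of the gas phase moves the barrier, counted from the reactant at its lowest located minimum, by 0.7 kcal/mol: the two values count as about the same. At B3LYP-D3(BJ)/def2-SVP, in electronic energy, the SMD (solvation model based on density) continuum model of acetonitrile in place of the gas phase moves the barrier, counted from the reactant at its lowest located minimum, by 0.6 kcal/mol: the two values count as about the same. The height of the barrier itself remains, across several methods. Keeping the structures of the saddle point and of the minima on both sides as B3LYP-D3(BJ)/def2-SVP gave them, the barrier in electronic energy above the minimum at the reactant end of the path in the gas phase is 16.1 kcal/mol at B3LYP-D3(BJ)/def2-SVP, 17.7 kcal/mol at M06-2X/6-31G(d), 19.2 kcal/mol at M06-2X/def2-TZVP, 19.9 kcal/mol at ωB97M-V/def2-TZVP and 17.5 kcal/mol at B3LYP-D3(BJ)/def2-TZVP. The blind forecast of 22.0 kcal/mol for the barrier in electronic energy above the minimum at the reactant end of the path at B3LYP-D3(BJ)/def2-TZVP//B3LYP-D3(BJ)/def2-SVP in the gas phase lies 4.5 kcal/mol over the calculated value. On the same geometries the more reliable ωB97M-V/def2-TZVP gives this step a reaction energy of -40.5 kcal/mol.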